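`CC[C:4]#[N+:7][CH2-:2].Cl[C:3]#[CH:1]>>CC[C:4]1=[N:7][CH2:2][C:3](Cl)=[CH:1]1`

`CC[C:4]#[N+:7][CH2-:2].c1csc([C:3]#[CH:1])c1>>CC[C:4]1=[N:7][CH2:2][C:3](c2cccs2)=[CH:1]1`

One class holds both reactions shown: taken from left to right as drawn, either one is a 1,3-dipolar cycloaddition of a nitrile ylide to an alkyne.

One group separates the two: the chloro member has a chlorine atom on C3 of the alkyne, and the 2-thienyl member has a 2-thienyl group there, bonded to C3 through a ring carbon. The left-hand side of each reaction holds two molecules: the nitrile ylide, shared by both members, and the alkyne, whose C3 carries the group and whose C1 carries a hydrogen. In the ylide, C2 is a methylene end with a formal negative charge, N7 has a formal positive charge, and C4 carries an ethyl group. The right-hand side holds one neutral molecule, a five-membered ring of C4, N7, C2, C3 and C1. For both members the right-hand side has two new bonds: C4-C1 forms and C2-C3 forms. As drawn, no bond is lost outright. C1-C3 is a triple bond on the left and a double bond in the ring, and the triple bond from N7 to the ethyl-bearing carbon is a double bond in the ring. The changed group stands directly on C3 on each side: on an alkyne carbon at the left, and at the right on a ring carbon that also holds the new bond to C2.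

The reaction energies compared are electronic ones, from the single level B3LYP-D3(BJ)/def2-SVP; the four numbers rest on the structures optimised in the gas phase; a difference of 1.0 kcal/mol or less is too close to call; above that, the lower reaction energy is the more negative or less positive one; either member's reaction energy is a difference between the separate, relaxed molecules of the two sides: right-hand side less left-hand side.

The reaction energies in the gas phase are -101.1 kcal/mol (the chloro member) and -95.2 kcal/mol (the 2-thienyl member): the chloro member is lower in reaction energy by 5.9 kcal/mol.

In a conductor-like polarizable continuum model of acetonitrile the reaction energy of the chloro member is -100.6 kcal/mol and that of the 2-thienyl member -94.5 kcal/mol: the chloro member is lower in reaction energy by 6.1 kcal/mol.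

The 2-thienyl member's reaction energy less the chloro member's equals the energy of an exchange on paper, in which the 2-thienyl member's reaction runs forwards and the chloro member's backwards.

Putting the conductor-like model of acetonitrile in place of the gas phase shifts the chloro member's reaction energy by +0.5 kcal/mol and the 2-thienyl member's by +0.7 kcal/mol; the difference was +5.9 kcal/mol and becomes +6.1 kcal/mol: a change of 0.2 kcal/mol.

For this class the count runs over 330 pairs, which draw on 305 reactions: one reaction energy shifts by 1.0 kcal/mol and a pair's difference by 0.3 kcal/mol (median sizes); in eight pairs out of ten the difference changes by 0.6 kcal/mol at most; a lower member can be named in the gas phase in 193 pairs: in the conductor-like model of acetonitrile the same member is lower in 177, the other in none, and the call is too close in 16; this pair was itself counted for the class.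

In the case of one more pair from this class, the difference in the gas phase serves as the estimate in the conductor-like model of acetonitrile, to within 0.6 kcal/mol eight times out of ten; the lower member stays the lower in 177 of 193 pairs that can be ranked; a difference changes by 0.3 kcal/mol in the median, a reaction energy on its own shifts by 1.0 kcal/mol: at least twice as much; the accuracy of the continuum model is not what these counts test.

Held against that rule, this pair's difference changes by 0.2 kcal/mol, within the rule's 0.6 kcal/mol; and the chloro member keeps the lower reaction energy from the gas phase to the conductor-like model of acetonitrile.

How often such an estimate holds was counted on some computed cases of the class; for further cases it may hold less often.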